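We begin with the ring of atoms in which the bonds change, and we put the whole reaction on the board: `C=CC[N:8]=[N+:9]=[N-:3].C[C:1]#[CH:7]>>C=CC[n:8]1[n:9][n:3][cH:7][c:1]1C`. At the saddle point the reacting atoms form a ring of five atoms: N8, N9 and N3 from the azide, C7 and C1 from the alkyne. The step drawn here, read from left to right, is a 1,3-dipolar cycloaddition of an azide to an alkyne.

Let us read the drawing slowly. Two bonds form, N8-C1 and N3-C7. C1 carries the methyl group and C7 carries the hydrogen. N8 carries the carbon chain with the terminal alkene, and that alkene stands outside the reacting atoms and is drawn alike on both sides. In the product, the carbon with the methyl group is therefore bonded to the nitrogen with the chain.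

Now the questions for the board. How high is the saddle point above the two molecules? How much energy separates the two sides? And how far do these values differ from one level to the next?

The saddle point and the minima on both sides were optimised at B3LYP-D3(BJ)/def2-SVP, and every other level here is a single point on those geometries. The level is B3LYP-D3(BJ)/def2-SVP in the gas phase, the energies are given in electronic energy and a barrier is counted from the separated molecules, unless something else is named. For the saddle point, the geometry's own level gives a 13.7 kcal/mol barrier in electronic energy above the separated molecules at B3LYP-D3(BJ)/def2-SVP in the gas phase. Between the two ends of the step, the calculation places a reaction energy of -75.1 kcal/mol in electronic energy between the separate, relaxed molecules of the two sides at B3LYP-D3(BJ)/def2-SVP in the gas phase.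

We keep the geometries and the basis set, and we take the next functional on our list. Here the saddle point carries a 13.4 kcal/mol barrier in electronic energy above the separated molecules at PBE0-D3(BJ)/def2-SVP//B3LYP-D3(BJ)/def2-SVP in the gas phase. The two ends of the step are separated by a reaction energy of -84.5 kcal/mol in electronic energy between the separate, relaxed molecules of the two sides at PBE0-D3(BJ)/def2-SVP//B3LYP-D3(BJ)/def2-SVP in the gas phase. How large is the shift in the barrier? With B3LYP-D3(BJ)/def2-SVP as the reference, PBE0-D3(BJ)/def2-SVP//B3LYP-D3(BJ)/def2-SVP moves the barrier, counted from the separated molecules, by no more than 0.3 kcal/mol, in electronic energy in the gas phase: the two values count as about the same.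

One more level remains, with another functional and another basis set, on the same structures. For the saddle point we now write down a 21.7 kcal/mol barrier in electronic energy above the separated molecules at ωB97X-D/def2-TZVP//B3LYP-D3(BJ)/def2-SVP in the gas phase. For the two ends of the step we write down a reaction energy of -74.1 kcal/mol in electronic energy between the separate, relaxed molecules of the two sides at ωB97X-D/def2-TZVP//B3LYP-D3(BJ)/def2-SVP in the gas phase. And the shift in the barrier at this last level? With B3LYP-D3(BJ)/def2-SVP as the reference, ωB97X-D/def2-TZVP//B3LYP-D3(BJ)/def2-SVP gives a barrier, counted from the separated molecules, that is 8.0 kcal/mol higher, in electronic energy in the gas phase.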